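Before anything is claimed, the step has to be on the table as drawn: `C[C:5]1=[CH:7][CH2:8][CH:9]=[C:6](C2CCCC2)[CH2:4]1>>C[c:5]1[cH:7][cH:8][cH:9][c:6](C2CCCC2)[cH:4]1.[H][H]`. The forecaster pictured one concerted event in which C4 and C8 would each give up a hydrogen in unison. The step drawn here, read from left to right, is a loss of dihydrogen from a cyclohexa-1,4-diene to an arene. The ring has six atoms, and C4 and C8 stand across it from each other. C4 lies between C5, which bears the methyl group, and C6, which bears the cyclopentyl group, whereas C8 lies between C7 and C9.

The forecaster reasoned that these alkyl groups would leave C4-H4 stretched marginally beyond H8-C8, and it expected the step to stay essentially symmetric. The forecaster argued that both bonds would have to break in the same motion for the arene to form. The forecaster reasoned that the gain of the arene would be paid for at a price, because two strong carbon-hydrogen bonds would be breaking while the new bond between the hydrogens would be only partly formed. The forecaster concluded that the transition state would stand roughly midway along the path, and it judged that central.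

What has to be known is how far each bond to a departing hydrogen has stretched. On the H8 side the calculation starts from H8-C8 at 1.11 Å at the reactant end of the path and arrives at H8-C8 at 1.51 Å at the transition state. The forecast of 1.46 Å for H8-C8 is 0.05 Å shorter than the calculated value and counts as a hit. The H4 side starts from C4-H4 at 1.11 Å at the reactant end of the path and arrives at C4-H4 at 1.50 Å at the transition state. The forecast of 1.48 Å for C4-H4 is 0.02 Å shorter than the calculated value and counts as a hit. And what of the pair of hydrogens? The optimised saddle point has H8-H4 at 1.03 Å, and then comes H8-H4 at 0.76 Å at the product end of the path.

Is this structure a saddle point at all, and is it the only one on the way? It has a single imaginary frequency of 1445i cm-1, and the path has a single stage. What moves in that vibration? H8-H4 makes up 48% of the stretching of the three forming and breaking bonds in the imaginary mode. H8-C8 makes up 25% of the stretching of the three forming and breaking bonds in the imaginary mode, and C4-H4 makes up 27% of the stretching of the three forming and breaking bonds in the imaginary mode.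

A distance leaves open how much of a bond remains, and a measure is needed for that: by bond order is meant the Wiberg bond order in the IAO basis, by charge the IAO charge, at B3LYP-D3(BJ)/def2-SVP. The bond order of H8-C8 at the transition state, 0.46, and that of C4-H4, 0.46, are about the same. Beside them stands an H8-H4 bond order of 0.43 at the transition state. Does the ring take part? Around C8 it shows a C8-C7 bond order of 1.19 and a C8-C9 bond order of 1.19. Around C4 it shows a C5-C4 bond order of 1.17 and a C4-C6 bond order of 1.17. The two bonds drawn double in the diene stand at a C7-C5 bond order of 1.66 and a C6-C9 bond order of 1.66. Do the two departing hydrogens part from carbon in concert? Along the path H8-C8 and C4-H4 change together. Where on the path, then, does the saddle point stand? On average the three forming and breaking bonds stand at 48% of their change in bond order at the transition state. The blind forecast that the transition state would be central holds: the saddle point is central.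

Only the energies remain to be asked about, and their terms come before them: the level is ωB97M-V/def2-TZVP//B3LYP-D3(BJ)/def2-SVP in the gas phase and the energies are given in electronic energy, unless something else is named; a barrier is counted from the minimum at the reactant end of the path. What separates the two ends of the path? The calculation gives a reaction energy of 0.8 kcal/mol in electronic energy between the minima at the two ends of the path at ωB97M-V/def2-TZVP//B3LYP-D3(BJ)/def2-SVP in the gas phase. And how high is the climb between those ends? It comes out as a barrier of 49.9 kcal/mol in electronic energy above the minimum at the reactant end of the path at ωB97M-V/def2-TZVP//B3LYP-D3(BJ)/def2-SVP in the gas phase. The blind forecast of 44.0 kcal/mol for the barrier in electronic energy above the minimum at the reactant end of the path at ωB97M-V/def2-TZVP//B3LYP-D3(BJ)/def2-SVP in the gas phase lies 5.9 kcal/mol under the calculated value.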